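`CS[C:1](=[S:7])[O:4][C:2](C)(CC(F)(F)F)[CH3:5]`

Look at the atoms that are about to react. C1 carries a methylthio group, a double bond to S7 and a single bond to O4. O4 is bonded to C2, a carbon with no hydrogen on it. C2 bears a methyl group, a methylene that ends in a trifluoromethyl group, and C5, a second methyl carbon with H5 among its hydrogens. Written out, the step is `CS[C:1](=[S:7])[O:4][C:2](C)(CC(F)(F)F)[CH3:5]>>CS[C:1]([SH:7])=[O:4].C[C:2](CC(F)(F)F)=[CH2:5]`.

The step drawn here, read from left to right, is a Chugaev elimination.

What has to change? H5-S7 forms, H5-C5 breaks and C2-O4 breaks. C5-C2 rises to a double bond, O4-C1 rises to a double bond, and C1-S7 drops to a single bond. At the saddle point the reacting atoms form a ring of six atoms: S7, C1, O4, C2, C5 and H5.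

Where do the structures come from? The saddle point and the minima on both sides were optimised at B3LYP-D3(BJ)/def2-SVP, and each other level you meet today is a single point on those geometries. So two questions are open for you. How high is the barrier at each level? And how far does the number differ from level to level?

Unless something else is named, an energy here is an electronic energy at B3LYP-D3(BJ)/def2-SVP in the gas phase and a barrier is counted from the reactant at its lowest located minimum.

Take the shifts before the barriers. What does a change of basis set alone do? With B3LYP-D3(BJ)/def2-SVP as the reference, B3LYP-D3(BJ)/6-31G(d)//B3LYP-D3(BJ)/def2-SVP moves the barrier, counted from the reactant at its lowest located minimum, by no more than 0.3 kcal/mol, in electronic energy in the gas phase: the two values count as about the same. And a change of functional on the original basis set? With B3LYP-D3(BJ)/def2-SVP as the reference, PBE0-D3(BJ)/def2-SVP//B3LYP-D3(BJ)/def2-SVP gives a barrier, counted from the reactant at its lowest located minimum, that is 2.5 kcal/mol higher, in electronic energy in the gas phase. What if you keep that new functional and change the basis set as well? With B3LYP-D3(BJ)/def2-SVP as the reference, PBE0-D3(BJ)/def2-TZVP//B3LYP-D3(BJ)/def2-SVP moves the barrier, counted from the reactant at its lowest located minimum, by no more than 0.4 kcal/mol, in electronic energy in the gas phase: the two values count as about the same. Now take a third functional with yet another basis set. With B3LYP-D3(BJ)/def2-SVP as the reference, M06-2X/6-311+G(d,p)//B3LYP-D3(BJ)/def2-SVP gives a barrier, counted from the reactant at its lowest located minimum, that is 6.2 kcal/mol higher, in electronic energy in the gas phase.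

What are the barriers themselves? Go through the levels in the same order, starting from the reference. For the geometry's own level, the calculation gives a barrier that comes to 30.3 kcal/mol in electronic energy above the reactant at its lowest located minimum at B3LYP-D3(BJ)/def2-SVP in the gas phase. The change of basis set alone leaves you with a barrier that comes to 30.6 kcal/mol in electronic energy above the reactant at its lowest located minimum at B3LYP-D3(BJ)/6-31G(d)//B3LYP-D3(BJ)/def2-SVP in the gas phase. The change of functional brings you to a barrier that comes to 32.8 kcal/mol in electronic energy above the reactant at its lowest located minimum at PBE0-D3(BJ)/def2-SVP//B3LYP-D3(BJ)/def2-SVP in the gas phase. With both changed, you have a barrier that comes to 30.7 kcal/mol in electronic energy above the reactant at its lowest located minimum at PBE0-D3(BJ)/def2-TZVP//B3LYP-D3(BJ)/def2-SVP in the gas phase. The third functional gives you a barrier that comes to 36.5 kcal/mol in electronic energy above the reactant at its lowest located minimum at M06-2X/6-311+G(d,p)//B3LYP-D3(BJ)/def2-SVP in the gas phase.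

And the two sides of the reaction? Again you begin from the reference, which has a reaction energy of 14.1 kcal/mol in electronic energy between the separate, relaxed molecules of the two sides at B3LYP-D3(BJ)/def2-SVP in the gas phase. The next level in your order has a reaction energy of 16.9 kcal/mol in electronic energy between the separate, relaxed molecules of the two sides at B3LYP-D3(BJ)/6-31G(d)//B3LYP-D3(BJ)/def2-SVP in the gas phase. After it comes a reaction energy of 17.7 kcal/mol in electronic energy between the separate, relaxed molecules of the two sides at PBE0-D3(BJ)/def2-SVP//B3LYP-D3(BJ)/def2-SVP in the gas phase. Then you reach a reaction energy of 11.8 kcal/mol in electronic energy between the separate, relaxed molecules of the two sides at PBE0-D3(BJ)/def2-TZVP//B3LYP-D3(BJ)/def2-SVP in the gas phase. The order closes with a reaction energy of 13.3 kcal/mol in electronic energy between the separate, relaxed molecules of the two sides at M06-2X/6-311+G(d,p)//B3LYP-D3(BJ)/def2-SVP in the gas phase.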